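Start with the molecule itself: `C[Si](C)(C)O[C:3](=[CH2:6])[O:5][CH2:7]/[CH:8]=[CH:2]/Br`. What sits on the reacting atoms? C6 is a bare methylene end, double-bonded to C3. C3 carries the silyloxy group and also O5, which joins it to C7. C7 is a methylene, C8 bears one hydrogen, and C2, at the other end of the alkene, bears the bromine, trans to C7 across the double bond. Read along the chain and you meet six atoms in a row: C6, C3, O5, C7, C8, C2.

So what has to happen? Here is the reaction as drawn: `C[Si](C)(C)O[C:3](=[CH2:6])[O:5][CH2:7]/[CH:8]=[CH:2]/Br>>C[Si](C)(C)O[C:3]([CH2:6][C@@H:2](Br)[CH:8]=[CH2:7])=[O:5]`. C6-C2 forms and O5-C7 breaks. C3-O5 rises to a double bond, C7-C8 rises to a double bond, and C6-C3 and C8-C2 each drop to a single bond. C2 keeps its bromine, and C7 and C8 become the new terminal alkene.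

Where is the fork, then? Both paths make and break these same bonds, and on both the reacting atoms form a ring of six atoms. They differ by name: one goes through a chair transition state, the other through a boat.

What would you guess from the drawing alone? The forecaster reasoned that a chair should keep the two termini staggered. It thought that a boat would eclipse the forming and breaking bonds. The forecaster judged that the silyloxy group would do little to tell the two shapes apart. The bromine on C2 was thought to sit comfortably in the chair and closer to the oxygen and silyl group in the boat. The forecaster expected that the chair path would have the lower barrier. It reasoned that few substituents would leave the intrinsic chair preference in charge, and that the gap would stand clearly above a tie.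

Now to the energies: unless something else is named, an energy here is an electronic energy at ωB97M-V/def2-TZVP on geometries from B3LYP-D3(BJ)/def2-SVP in the gas phase and a barrier is counted from the reactant at its lowest located minimum. The blind forecast that the chair path would have the lower barrier holds: the barrier in electronic energy above the reactant at its lowest located minimum at ωB97M-V/def2-TZVP//B3LYP-D3(BJ)/def2-SVP in the gas phase on the chair path, 25.9 kcal/mol, is lower than that on the boat path, 28.6 kcal/mol. On the size of the separation, the blind forecast of 4.0 kcal/mol for the gap by which the chair path would lie below the other, both barriers taken in electronic energy above the reactant at its lowest located minimum at ωB97M-V/def2-TZVP//B3LYP-D3(BJ)/def2-SVP in the gas phase, came out 1.3 kcal/mol too large, which counts as a hit. The barrier in electronic energy above the reactant at its lowest located minimum at ωB97M-V/def2-TZVP//B3LYP-D3(BJ)/def2-SVP in the gas phase of the boat path lies 2.7 kcal/mol above that of the chair path, and the chair path is favoured over the boat path, of the paths computed. What about the products? The reaction energy in electronic energy between the reactant and the product, each at its lowest located minimum at ωB97M-V/def2-TZVP//B3LYP-D3(BJ)/def2-SVP in the gas phase on the chair path, -35.6 kcal/mol, and that on the boat path, -35.3 kcal/mol, are about the same.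

Now step back to the saddle points. What do the changing bonds look like there? The chair structure shows lengths of 2.42 Å for C6-C2 and 1.87 Å for O5-C7 at the chair transition state, and the boat structure shows lengths of 2.50 Å for C6-C2 and 1.90 Å for O5-C7 at the boat transition state. How far have those bonds come? Take this definition along: by bond order is meant the Wiberg bond order in the IAO basis, at B3LYP-D3(BJ)/def2-SVP. The mean share of their change in bond order that the two forming and breaking bonds have made at the chair transition state, 38%, and that at the boat transition state, 39%, are about the same, and the transition state is early in both paths. Which of the two bonds has moved on? At the chair transition state, O5-C7 is further along than C6-C2, and likewise at the boat transition state, O5-C7 is further along than C6-C2. Side by side, the synchronicity at the chair transition state, 0.72, is larger than that at the boat transition state, 0.65.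

Does the barrier go along with the C6-C2 distance at the transition state?

In this pair the lower barrier in electronic energy above the reactant at its lowest located minimum at ωB97M-V/def2-TZVP//B3LYP-D3(BJ)/def2-SVP in the gas phase goes with the shorter C6-C2 distance at the transition state.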